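Start with me at the reactant end of the path, before any bond has started to change. Here is the whole step with its atoms labelled: `CC(C)(C)[C:9](/[CH:4]=[CH:8]\[CH:2]=[CH:6]\C)=[C:3]=O>>CC(C)(C)[C:9]1=[CH:4][CH:8]=[CH:2][C@H:6](C)[C:3]1=O`. The step drawn here, read from left to right, is a six-electron ring closure of a dienylketene to a cyclohexa-2,4-dienone.

What do you see on the left? An open chain of carbons. One end of the chain is the ketene unit: oxygen sits on C3, and C3 is joined by a double bond to C9. From C9 the chain runs on through C4, C8 and C2 to C6. Two double bonds lie along that stretch, C4-C8 and C2-C6, with the single bond C8-C2 between them, and the single bond C9-C4 links them to the ketene unit. So, leaving the carbon-oxygen bond aside, you count three double bonds along the backbone: C3-C9, C4-C8 and C2-C6.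

What sits on these atoms? C3 carries its oxygen and C9, and nothing else. C9, its neighbour, bears a tert-butyl group and no hydrogen. C6, at the other end of the backbone, bears a methyl group and one hydrogen. C4, C8 and C2 each bear one hydrogen.

Which bond forms? One: C3-C6, the link between the two ends of the backbone. It closes a ring of six atoms: C3, C9, C4, C8, C2 and C6. Nothing leaves the molecule, and the product is an isomer of the reactant.

What happens along the backbone? C3-C9 drops to a single bond, C4-C8 drops to a single bond, and C2-C6 drops to a single bond. C9-C4 rises to a double bond, and C8-C2 rises to a double bond.

Now read the right-hand side. C3 is a ring ketone carbon: it keeps its oxygen, drawn with a double bond, and holds single bonds to C9 and C6. C9 still bears its tert-butyl group. C6 has become a ring carbon with four single bonds, to C2, C3, its methyl group and its hydrogen, and the product is drawn with a defined configuration there. The ketone carbon C3 therefore stands between the two substituted ring atoms, C9 with the tert-butyl group and C6 with the methyl group.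

How far along the path does the saddle point of this closure lie?

How far a bond has come means the share that it has made of its change in Wiberg bond order between the path's two ends; energies are electronic, at B3LYP-D3(BJ)/def2-SVP, in the gas phase, counted from the minimum at the reactant end of the path. The step has a barrier of 6.8 kcal/mol and a reaction energy of -29.3 kcal/mol. At the saddle point C3-C6 measures 2.19 Å (bond order 0.29). The 176 steps of its class, computed alike, have a median of 26% for how far the forming bond has come at the saddle point, and eight of ten lie between 24% and 29%; here it is 30%: this step lies at the upper edge of that span, within a point of its end. These steps split at their median reaction energy, -29.4 kcal/mol: the more downhill half has its saddle points at a median of 25%, the other half at 28%: in this class the bonds have come less far at the saddle points of the more downhill steps; this step is of the less downhill half. Beside two other classes computed alike, from the most downhill on, each with its median reaction energy and the median of how far the bonds have come at its saddle points: a 1,3-dipolar cycloaddition of a nitrile oxide to a thiocarbonyl group, 72 steps: -35.0 kcal/mol, 23%; this step's class, 176 steps: -29.4 kcal/mol, 26%; a retro-hetero-Diels-Alder loss of carbon dioxide from a 3,6-dihydro-2-pyranone to a diene, 494 steps: -0.4 kcal/mol, 53%. On a next step of this step's class allow for 3 points to either side of the class's median: eight of ten or more of its steps lie within that; less far the more downhill that next step is. At the more reliable ωB97M-V/def2-TZVP the median reaction energy for the 1,3-dipolar cycloaddition of a nitrile oxide to a thiocarbonyl group would be about -45 kcal/mol in place of -35.0 kcal/mol.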